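`C=CC[N+:4](=[CH2:8])[O-:6].O=C1OC[CH:5]=[CH:3]1`

Two bonds have to be made, C8-C3 and O6-C5, and none has to be broken outright. The partners are `C=CC[N+:4](=[CH2:8])[O-:6]` and `O=C1OC[CH:5]=[CH:3]1`. In the former, the positively charged N4 carries an allyl group, a double bond to the methylene carbon C8 and a single bond to the negatively charged O6, so the three atoms C8, N4 and O6 form a chain with two reactive ends. In the latter, C3 and C5 are the two carbons of the ring double bond of an unsaturated lactone; C3 is attached to the carbonyl carbon, C5 to the ring methylene group next to the ring oxygen. The product is `C=CC[N:4]1[CH2:8][C@@H:3]2C(=O)OC[C@@H:5]2[O:6]1`. In it, C8-N4 drops to a single bond and C3-C5 drops to a single bond, the formal charges on N4 and O6 are gone, and a new ring of five atoms shares the C3-C5 edge with the lactone ring. At the transition state the reacting atoms form a ring of five atoms, and its shape is endo.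

The drawn structures leave several things open. How far apart are the ends of the two partners at the start of the stretch in which the bonds change? Where on that stretch does the transition state lie, and how high is it? Do the carbon-carbon and the carbon-oxygen bond change together or one after the other?

Two conventions come in at this point: unless something else is named, an energy here is an electronic energy at B3LYP-D3(BJ)/def2-SVP in the gas phase, and a barrier is counted from the complex of the two partners; and by bond order is meant the Wiberg bond order in the IAO basis, by charge the IAO charge.

Near the reactant end, the things to look at are the two gaps between the partners. In the calculation, at 4% of the stretch of the path in which the bonds change the electronic energy at B3LYP-D3(BJ)/def2-SVP in the gas phase is 3.3 kcal/mol above the complex of the two partners, with C8-C3 at 2.75 Å (bond order 0.05), O6-C5 at 2.49 Å (0.08).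

The next thing to locate is the top of the path. According to the computed path, the transition state lies at 54% of the stretch of the path in which the bonds change. The saddle point stands for a 14.4 kcal/mol barrier in electronic energy above the complex of the two partners at B3LYP-D3(BJ)/def2-SVP in the gas phase. On the same geometries, the second method yields a 16.7 kcal/mol barrier in electronic energy above the complex of the two partners at ωB97M-V/def2-TZVP//B3LYP-D3(BJ)/def2-SVP in the gas phase.

Beyond the top, the same two contacts are again what to look at, now alongside the energy relative to the complex. The optimised path shows that at 77% of the stretch of the path in which the bonds change the electronic energy at B3LYP-D3(BJ)/def2-SVP in the gas phase is 5.5 kcal/mol above the complex of the two partners, with C8-C3 at 1.86 Å (bond order 0.72), O6-C5 at 1.77 Å (0.70).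

What remains is the question of the order of the two new bonds. Each has its own midpoint: C8-C3 is half changed at 61% of the stretch of the path in which the bonds change, and O6-C5 is half changed at 59% of that stretch. As for the sequence, along the path O6-C5 and C8-C3 change together.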